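A: `Nc1cc(S(=O)(=O)c2ccc(F)cc2)cn[c:5]1[C:1]([N:2]([CH2:3][C@@H](O)C(F)(F)F)[CH3:6])=[O:4]` Start at the fluorine on the benzene ring. Opposite it, a sulfonyl group joins that ring to a pyridine ring. Along the pyridine ring, past the ring nitrogen, sits C5, with an amino group on the neighbouring carbon. C5 carries the carbonyl carbon C1, double-bonded to O4. C1 also holds N2, which bears the methyl carbon C6 and the methylene carbon C3. C3 leads on to a carbon with a hydroxyl and a trifluoromethyl group. The moving part is C1-N2.

B: What gave the numbers?

A: Both energies and geometries were computed with OrbMol v2, a neural network potential.

B: And what happens at C1-N2?

A: No bond forms or breaks: this is a turn around the carbon-nitrogen bond of a tertiary amide. The side of O4 is held by C6 in the form it leaves and by C3 in the form it reaches.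

B: The forecaster, shown only the drawing and the motion, began from a partial double bond at C1-N2, fed by the nitrogen lone pair, and pictured a saddle with a pyramidal N2 and a bond close to a single bond. The electron-poor pyridine ring and the amino group, thought to donate a hydrogen bond to O4, seemed likely to push the barrier above that of a plain dialkyl aryl amide. The forecaster also suspected that the hydroxyl on the side chain reached the ring nitrogen or the ring face at the start and that rotation paid for losing this contact, though turning toward O4 or N2 might partly make up for it. Against these, crowding between the nitrogen substituents and C5 was judged to trouble the start more than the saddle. The trifluoromethyl carbinol arm was thought to weaken the nitrogen as a donor, leaving less to lose on rotation. Weighing all this, the forecaster settled on a barrier a little above that of the plain amide.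

A: Now the result. The potential aims to copy ωB97M-V/def2-TZVPD.

B: What scale does it use?

A: Barriers start from the starting form, as gas-phase electronic energy. The path starts with a climb of 18.5 kcal/mol to the saddle point. The path started from one starting conformer. The end lies at -0.1 kcal/mol against the start, which counts as level.

B: What does the axis do?

A: C1-N2 passes from 1.35 Å in the form it leaves to 1.42 Å at the saddle and to 1.35 Å in the form it reaches. At the transition state the angle sum at N2 comes to about 345°; it is 359° in the form it leaves and 360° in the form it reaches. At the saddle point C1-C5 reads 1.49 Å; it is 1.51 Å in the form it leaves and 1.50 Å in the form it reaches. C1-O4 runs from 1.23 Å through 1.22 Å at the saddle to 1.23 Å.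

B: And the torsions?

A: The torsion O4-C1-N2-C6 reads 68° in the transition state, against about 0° in the form it leaves and about 170° in the form it reaches. The torsion angle O4-C1-N2-C3 goes from about -165° through -67° at the transition state to about -5°. At the transition state C6 and C3 straddle the carbonyl plane and lean toward O4.

B: Does anything else turn?

A: N2-C3 turns as well on the way. The group joined through C1-C5 turns as well.

B: How did the forecast fare?

A: The guess for the axis at the saddle point, 1.44 Å, was 0.02 Å too long. The guess for the barrier, 17.0 kcal/mol, lay 1.5 kcal/mol too low.

B: Anything left open?

A: Only one of the two paths over the top was calculated.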